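`COC[N:9]=[N+:2]=[N-:1].C1[CH:3]=[CH:5]1`

The methoxymethyl group sits on N9, the substituted end of the nitrogen chain in methoxymethyl azide, `COC[N:9]=[N+:2]=[N-:1]`: a methylene carbon joins N9 to an oxygen atom, and that oxygen carries a methyl group. N9 is bonded to N2, the central nitrogen of the chain, and N2 is bonded to N1, the terminal nitrogen, which bears no substituent. As drawn, N2 has a formal positive charge and N1 a formal negative charge. The other partner is cyclopropene, `[CH:5]1=[CH:3]C1`, a three-membered ring of C3, C5 and one methylene carbon. C3 and C5 are joined by the ring's double bond, and each carries one hydrogen and no other substituent. The methylene carbon is bonded to both of them.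

In the reaction, the two ends of the nitrogen chain add across that double bond. N9-C3 forms and N1-C5 forms in the same step. N9-N2 drops to a single bond, and C3-C5 drops to a single bond. At the transition state, the reacting atoms N9, N2, N1, C5 and C3 form a ring of five atoms.

The product, `COC[N:9]1[N:2]=[N:1][C@@H:5]2C[C@@H:3]21`, has no formal charges. Its five-membered ring runs through N9, N2, N1, C5 and C3, with a double bond between N2 and N1. This ring shares the C3-C5 bond with the three-membered ring, which remains in place with its methylene carbon. The methoxymethyl group stays on N9, which is now also bonded to C3. C3 and C5 each keep their hydrogen, and N2 and N1 carry no substituent.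

A card of this reaction's class is counted over 52 reactions that we have computed ourselves, each with a path that joins its two ends; each is, as drawn, a 1,3-dipolar cycloaddition of an azide to an alkene; all of them pair an azide with a cyclopropene. A barrier counts from the separated molecules; all energies are electronic, at ωB97M-V/def2-TZVP//B3LYP-D3(BJ)/def2-SVP in the gas phase. The card's barriers have a median of 14.8 kcal/mol; eight of ten lie between 13.7 kcal/mol and 15.8 kcal/mol. With each member left out in turn, the median of the others misses its barrier by 0.9 kcal/mol on the mean and comes within two kcal/mol for 90% of them. Left out in its turn, this reaction is given 14.8 kcal/mol. The calculation gives a barrier of 14.2 kcal/mol. Among the card's barriers this one lies inside the span that holds eight of ten. The estimate missed by 0.6 kcal/mol, too high; that is about as large as the card's mean error of 0.9 kcal/mol. At the saddle point, for N9-C3 eight of ten of the card's reactions have 2.21 Å to 2.31 Å, the card estimates 2.25 Å, and the calculation gives 2.22 Å; for N1-C5 eight of ten of the card's reactions have 2.19 Å to 2.26 Å, the card estimates 2.23 Å, and the calculation gives 2.26 Å. As judged by how far its bonds have changed, the saddle point is early.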